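How high is the barrier of this step, when one saddle point can be quoted as so many numbers?

Start with what is drawn: `CC(C)(C)[N+:9](=[CH2:4])[O-:7].C[C:2]#[C:6]C(F)(F)F>>CC(C)(C)[N:9]1[CH2:4][C:2](C)=[C:6](C(F)(F)F)[O:7]1`. N9 carries the tert-butyl group, O7 and the methylene end C4. On the other partner, C2 carries a methyl group and C6 a trifluoromethyl group. The bonds C4-C2 and O7-C6 form, and C4-N9 drops to a single bond. The product is a five-membered ring of O7, N9, C4, C2 and C6, with C2-C6 drawn double. As drawn, from left to right, this step is a 1,3-dipolar cycloaddition of a nitrone to an alkyne.

Before any numbers, consider what a forecaster made of these structures. The forecaster reasoned that the trifluoromethyl group would activate the alkyne and keep the climb in check. It expected the unsubstituted C4 to help as well. It expected a cost too, because the linear alkyne would have to bend and the methyl group on C2 would add to the bill. The forecaster reasoned that a triple bond and the nitrone's double bond would give way to two new single bonds and a ring double bond. It expected the step to run downhill on that account.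

Now for the numbers. To fix the convention, the level is ωB97M-V/def2-TZVP//B3LYP-D3(BJ)/def2-SVP in the gas phase, the energies are given in electronic energy and a barrier is counted from the separated molecules, unless something else is named. The saddle point stands at a barrier of 11.4 kcal/mol at ωB97M-V/def2-TZVP//B3LYP-D3(BJ)/def2-SVP in the gas phase, in electronic energy, above the separated molecules. The blind forecast of 16.0 kcal/mol for the barrier in electronic energy above the separated molecules at ωB97M-V/def2-TZVP//B3LYP-D3(BJ)/def2-SVP in the gas phase was 4.6 kcal/mol too high.

That is one answer to your question, so let us walk from one kind of energy to the next. Zero-point energy comes first, with a barrier of 12.6 kcal/mol at ωB97M-V/def2-TZVP//B3LYP-D3(BJ)/def2-SVP in the gas phase, in electronic energy with zero-point energy, above the separated molecules. The enthalpy of activation is the enthalpy difference between the saddle point and the separated molecules: electronic energy plus zero-point energy, thermal energy and the pressure-volume term. For this kind, the calculation reports a barrier of 12.2 kcal/mol at ωB97M-V/def2-TZVP//B3LYP-D3(BJ)/def2-SVP in the gas phase, in enthalpy, above the separated molecules. Free energy is next, and there we find a barrier of 25.1 kcal/mol at ωB97M-V/def2-TZVP//B3LYP-D3(BJ)/def2-SVP in the gas phase, in free energy (harmonic, 1 atm), above the separated molecules. Changing the standard state gives a barrier of 23.2 kcal/mol at ωB97M-V/def2-TZVP//B3LYP-D3(BJ)/def2-SVP in the gas phase, in free energy (harmonic, 1 M), above the separated molecules. With the low modes treated differently, the figure is a barrier of 25.9 kcal/mol at ωB97M-V/def2-TZVP//B3LYP-D3(BJ)/def2-SVP in the gas phase, in free energy (low modes after Grimme, 1 atm), above the separated molecules. That treatment in the other standard state yields a barrier of 24.0 kcal/mol at ωB97M-V/def2-TZVP//B3LYP-D3(BJ)/def2-SVP in the gas phase, in free energy (low modes after Grimme, 1 M), above the separated molecules.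

Now keep the geometries and change the method. On the geometries optimised at B3LYP-D3(BJ)/def2-SVP, the saddle point's and those of the minima on both sides, the barrier in electronic energy above the separated molecules in the gas phase comes to 6.2 kcal/mol at B3LYP-D3(BJ)/def2-SVP, 7.7 kcal/mol at M06-2X/6-31G(d), 12.7 kcal/mol at M06-2X/def2-TZVP, 5.1 kcal/mol at PBE0-D3(BJ)/def2-SVP and 11.4 kcal/mol at ωB97M-V/def2-TZVP. Taking these one at a time against the geometry's own level, from B3LYP-D3(BJ)/def2-SVP to M06-2X/6-31G(d)//B3LYP-D3(BJ)/def2-SVP the barrier, counted from the separated molecules, rises by 1.5 kcal/mol; both barriers are in electronic energy in the gas phase. Next, from B3LYP-D3(BJ)/def2-SVP to M06-2X/def2-TZVP//B3LYP-D3(BJ)/def2-SVP the barrier, counted from the separated molecules, rises by 6.5 kcal/mol; both barriers are in electronic energy in the gas phase. And from B3LYP-D3(BJ)/def2-SVP to PBE0-D3(BJ)/def2-SVP//B3LYP-D3(BJ)/def2-SVP the barrier, counted from the separated molecules, falls by 1.1 kcal/mol; both barriers are in electronic energy in the gas phase.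

Finally, where does the step lead? The path ends at a -46.1 kcal/mol reaction energy at ωB97M-V/def2-TZVP//B3LYP-D3(BJ)/def2-SVP in the gas phase, in electronic energy, between the minima at the two ends of the path. The geometry's own level shows a -43.3 kcal/mol reaction energy at B3LYP-D3(BJ)/def2-SVP in the gas phase, in electronic energy, between the minima at the two ends of the path. The separate molecules show a -49.8 kcal/mol reaction energy at ωB97M-V/def2-TZVP//B3LYP-D3(BJ)/def2-SVP in the gas phase, in electronic energy, between the separate, relaxed molecules of the two sides. The blind forecast of -41.0 kcal/mol for the reaction energy in electronic energy between the separate, relaxed molecules of the two sides at ωB97M-V/def2-TZVP//B3LYP-D3(BJ)/def2-SVP in the gas phase was 8.8 kcal/mol too high.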